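`Clc1ccc([C:6]2=[CH:7][CH:8]=[CH:4][C@H:9]2[SiH3:1])cc1`

Note to self, reading the structures before anything else. Si1 carries three hydrogens and nothing else: a plain silyl group, and it sits on C9. C9 also holds one hydrogen, and its two ring neighbours are C4, with one hydrogen of its own, and C6, which bears the para-chlorophenyl group and has no hydrogen. So the silyl-bearing carbon has an aryl-substituted carbon on one side and an unsubstituted carbon on the other. The chlorine stands on the phenyl ring, para to the ring's link to C6, and stays out of the reacting region as drawn.

Everything happens on a five-membered carbon ring with two double bonds. The reactant is `Clc1ccc([C:6]2=[CH:7][CH:8]=[CH:4][C@H:9]2[SiH3:1])cc1`. C9 is its one saturated ring carbon. The ring's two double bonds are drawn at C7-C6 and C4-C8, and C7 and C8 each carry one hydrogen.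

Now the change. The silyl group walks one position around the ring, to the unsubstituted side: Si1-C9 breaks and Si1-C4 forms in the same step. The ring's double bonds rearrange with it. C9-C6 rises to a double bond, and C8-C7 rises to a double bond. C4-C8 drops to a single bond, and C7-C6 drops to a single bond.

The product is `Clc1ccc([C:6]2=[CH:9][C@H:4]([SiH3:1])[CH:8]=[CH:7]2)cc1`, an isomer of the reactant with the same ring. C4 is now the saturated ring carbon, holding the silyl group with its three hydrogens and keeping its own hydrogen. C9, C7 and C8 each keep their one hydrogen. The para-chlorophenyl group stays on C6. The ring neighbours of C4 are C9 and C8, so C6 now lies one ring atom away from the silyl-bearing carbon, with C9 between them.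

A card of this reaction's class is counted over 43 reactions that we have computed ourselves, each with a path that joins its two ends; each is, as drawn, a [1,5]-sigmatropic shift of a silyl group around a cyclopentadiene ring; all of them are computed here along the path that moves the silyl group from the saturated ring carbon to the neighbouring ring carbon on the side away from the ring's other group, and start from a 5-(dimethylsilyl)cyclopentadiene with a group at position 1, a 5-silylcyclopentadiene with a group at position 1 or a 5-(trimethylsilyl)cyclopentadiene with a group at position 1. At ωB97M-V/def2-TZVP//B3LYP-D3(BJ)/def2-SVP in the gas phase, all energies are electronic; a barrier counts from the minimum at the reactant end of the path. Eight of ten barriers of the card lie between 12.3 kcal/mol and 14.3 kcal/mol; the median is 12.8 kcal/mol. The card's test on itself: each member is left out in turn and given the median of the others; the mean absolute error is 0.7 kcal/mol, and 91% of the estimates lie within two kcal/mol. The card's estimate for this reaction, made without it, comes to 12.8 kcal/mol. Calculated, the barrier is 12.6 kcal/mol. Among the card's barriers this one lies inside the span that holds eight of ten. The estimate came out 0.2 kcal/mol too high, a miss smaller than the card's mean error of 0.7 kcal/mol. At the saddle point, Si1-C4: between 2.14 Å and 2.20 Å in eight of ten of the card's reactions, 2.15 Å by the card's estimate, 2.14 Å in the calculation; Si1-C9: between 2.14 Å and 2.19 Å in eight of ten of the card's reactions, 2.16 Å by the card's estimate, 2.16 Å in the calculation. By how far its bonds have changed, this is a central transition state.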